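B: What happens, bond by bond, in `CC(=O)Oc1ccc(-[c:2]2[n:5][s:6][c:1](=O)[o:4]2)s1>>CC(=O)Oc1ccc([C:2]#[N+:5][S-:6])s1.O=[C:1]=[O:4]`?

A: Begin with the drawing. It breaks two bonds, C2-O4 and S6-C1, and it joins no atoms that start apart. Keep those two labels in view. The step drawn here, read from left to right, is a loss of carbon dioxide from a 1,3,4-oxathiazol-2-one to a nitrile sulfide.

Now read the left side slowly. The reactant carries a five-membered ring with an oxygen, a nitrogen, a sulfur and two carbons in it. Walk round that ring and you meet C2, N5, S6, C1 and O4, and O4 is bonded to C2 again. C1 also bears a carbonyl oxygen. C2 bears the second ring, and that ring carries the ester group, which is drawn alike on both sides.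

Now the right side. C2 is joined to N5 by a triple bond, N5 still holds S6, and the formal charges are plus on N5 and minus on S6. C1 stands between two oxygens as carbon dioxide, and C1-O4 rises to a double bond in the same step.

What we have to find out is how high the path climbs, where its transition state lies, and how C2-O4 and S6-C1 share the work. For the walk along the path, what follows is electronic energy at B3LYP-D3(BJ)/def2-SVP in the gas phase wherever nothing else is named, with each barrier counted from the minimum at the reactant end of the path. For the bonds, the bond orders are of Wiberg's kind, in the IAO basis.

Look at C2-O4 and S6-C1 on the climb: 26% into the stretch of the path in which the bonds change, the electronic energy at B3LYP-D3(BJ)/def2-SVP in the gas phase stands at 25.8 kcal/mol above the minimum at the reactant end of the path; C2-O4 is 1.78 Å long (bond order 0.61), S6-C1 is 2.00 Å long (0.78).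

How high does the path reach? The calculation finds a 33.3 kcal/mol barrier in electronic energy above the minimum at the reactant end of the path at B3LYP-D3(BJ)/def2-SVP in the gas phase. Beside that stands a 41.2 kcal/mol barrier in electronic energy above the minimum at the reactant end of the path at ωB97M-V/def2-TZVP//B3LYP-D3(BJ)/def2-SVP in the gas phase.

Where does the transition state lie? The transition state comes at 48% of the stretch of the path in which the bonds change. For this transition state, judged by how far the bond changes have come at the transition state, 61% on average (under 40% early, over 60% late), the transition state is late; the per cent of the stretch says where it lies on the way, which is another measure.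

Which of the two breaking bonds has come further at that point? C2-O4 is further along than S6-C1 at the transition state. Do they change together or one after the other along the path? Along the path C2-O4 changes before S6-C1. Take each bond on its own: C2-O4 reaches half of its change at 32% of the stretch of the path in which the bonds change, and S6-C1 reaches half of its change at 49% of that stretch. The path runs in one stage.

Now return to C2-O4 and S6-C1 once more: 100% into the stretch of the path in which the bonds change, the electronic energy at B3LYP-D3(BJ)/def2-SVP in the gas phase stands at 18.4 kcal/mol above the minimum at the reactant end of the path; C2-O4 is 2.49 Å long (bond order 0.02), S6-C1 is 2.72 Å long (0.10). At 100% of that stretch the path is not yet at its end: the energy there lies 10.7 kcal/mol above the minimum at the product end of the path. In the calculation, the step has a reaction energy in electronic energy between the minima at the two ends of the path at B3LYP-D3(BJ)/def2-SVP in the gas phase that comes to 7.7 kcal/mol. With the geometries unchanged, a better level, ωB97M-V/def2-TZVP, gives this step a reaction energy of +17.6 kcal/mol.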